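`C1CC1/[CH:4]=[S+:9]/[O-:5].C[C:7]#[C:3]c1ccoc1>>C[C:7]1=[C:3](c2ccoc2)[C@@H:4](C2CC2)[S:9][O:5]1`

`C/[CH:4]=[S+:9]/[O-:5].C[C:7]#[C:3]c1ccoc1>>C[C@@H:4]1[S:9][O:5][C:7](C)=[C:3]1c1ccoc1`

The pair shown is made of two reactions of a single class: from left to right as drawn, a 1,3-dipolar cycloaddition of a sulfine (a thiocarbonyl oxide) to an alkyne each time.

The cyclopropyl member carries a cyclopropyl group on C4 where the methyl member carries a methyl group; that is the single change between them. On the left-hand side of each reaction stand two molecules. One is the sulfine: C4 holds a hydrogen and the changed group and has a double bond to S9, and S9, drawn with a positive charge, bears O5, drawn with a negative charge. The other, shared by both members, is the alkyne: a triple bond C3-C7, with a furan ring on C3 and a methyl group on C7. On the right-hand side of each reaction stands one molecule, with a five-membered ring of C3, C4, S9, O5 and C7 and no formal charges. In both members two bonds form: C4-C3 and O5-C7. The C4-S9 double bond drops to a single bond, and the C3-C7 triple bond drops to a double bond. The changed group sits directly on C4 on both sides: on the left on the sulfine carbon, on the right on the ring carbon between C3 and S9. C4 is itself one of the atoms whose bonds change.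

One definition serves both members: right-hand side less left-hand side, taken between the separate, relaxed molecules of the two sides; the same structures, those optimised at B3LYP-D3(BJ)/def2-SVP, are used at both levels; two reaction energies within 1.0 kcal/mol of each other are too close to call; otherwise the more negative one is named as the lower; what is compared throughout is the electronic reaction energy in the gas phase.

The reaction energies at B3LYP/def2-SVP are -51.5 kcal/mol (the cyclopropyl member) and -53.5 kcal/mol (the methyl member); the two differ by 2.0 kcal/mol, with the methyl member the lower.

At B3LYP-D3(BJ)/def2-SVP the cyclopropyl member shows a reaction energy of -62.1 kcal/mol, the methyl member one of -62.6 kcal/mol, 0.5 kcal/mol from each other: no lower member is named.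

On paper, the methyl member's reaction forwards and the cyclopropyl member's backwards add up to an exchange, whose energy is the methyl member's reaction energy less the cyclopropyl member's.

Between B3LYP/def2-SVP and B3LYP-D3(BJ)/def2-SVP the shifts in reaction energy are -10.6 kcal/mol for the cyclopropyl member, -9.1 kcal/mol for the methyl member; with its sign, the difference is -2.0 kcal/mol before and -0.5 kcal/mol after the change, 1.5 kcal/mol apart.

From 461 reactions of this class 566 pairs were formed and counted: by size, reaction energies shift by 8.4 kcal/mol in the median and differences change by 0.7 kcal/mol; eight in ten differences change by no more than 1.3 kcal/mol; a lower member can be named at B3LYP/def2-SVP in 429 pairs: at B3LYP-D3(BJ)/def2-SVP the same member is lower in 390, the other in 1, and the call is too close in 38; that count includes this pair.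

In the case of one more pair from this class, estimate the difference at B3LYP-D3(BJ)/def2-SVP by the one at B3LYP/def2-SVP; eight times out of ten the two lie within 1.3 kcal/mol; in 390 of the 429 ranked pairs the lower member stays the same; one reaction energy alone shifts by 8.4 kcal/mol in the median, at least double the 0.7 kcal/mol of a difference; the counts compare one setting with the other and give no verdict on either level.

This pair: a change of 1.5 kcal/mol in the difference, outside the 1.3 kcal/mol that covers eight pairs in ten; and a ranking is possible at B3LYP/def2-SVP (the methyl member lower) but not at B3LYP-D3(BJ)/def2-SVP.

How often such an estimate holds was counted on some computed cases of the class; for further cases it may hold less often.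

A basis as small as def2-SVP describes oxidised sulfur poorly. B3LYP-D3(BJ)/def2-SVP puts the reaction energies too low: on the same geometries ωB97M-V/def2-TZVP gives -51.8 kcal/mol for the cyclopropyl member and -51.4 kcal/mol for the methyl member.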